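A: Take the starting structure as drawn, `C/[C:3](N)=[C:1](/N)[C:2](=O)[C:4]#N`. C3 bears a methyl group and an amino group, and it is joined by a double bond to C1, which bears the second amino group. C1 is bonded to the carbonyl carbon C2, and C2 holds the cyano carbon C4.

B: And the cyano group can end up in two places?

A: Yes. On path 2, `C/[C:3](N)=[C:1](/N)[C:2](=O)[C:4]#N>>C[C:3]1(N)[C:2](=O)[C:1]1(N)[C:4]#N`, C2-C3 forms and C1-C4 forms while C2-C4 breaks. The product is a three-membered ring that contains the carbonyl carbon. On path 1, `C/[C:3](=[C:1](/N)[C:2](=[O:7])[C:4]#N)[NH2:8]>>C[C:3]([C:4]#N)([C:1](N)=[C:2]=[O:7])[NH2:8]`, C3-C4 forms and C2-C4 breaks. The product `C[C:3]([NH2:8])([C:4]#N)[C:1](N)=[C:2]=[O:7]` is open-chain, with cumulated double bonds from C1 through C2 to O7.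

B: What would one say with the structures alone?

A: The forecaster reasoned that the cyano group should leave an acyl carbon readily. It thought that the two amino groups would stabilise cationic character on the carbon backbone as the cyano group migrates. For the ring closure, the forecaster argued that severe bending at all three ring carbons would be needed and that the conjugation of the starting molecule would be destroyed. The forecaster expected that path 1 would have the lower barrier by a clear gap.

B: Which convention for the energies?

A: For all of them, what follows is electronic energy at ωB97M-V/def2-TZVP on geometries from B3LYP-D3(BJ)/def2-SVP in the gas phase wherever nothing else is named, with each barrier counted from the minimum at the reactant end of the path. On the ordering of the two paths: the blind forecast that path 1 would have the lower barrier holds: the barrier in electronic energy above the minimum at the reactant end of the path at ωB97M-V/def2-TZVP//B3LYP-D3(BJ)/def2-SVP in the gas phase on path 2, 86.3 kcal/mol, is higher than that on path 1, 55.9 kcal/mol.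

B: And the size of the separation?

A: The blind forecast of 18.0 kcal/mol for the gap by which path 1 would lie below the other, both barriers taken in electronic energy above the minimum at the reactant end of the path at ωB97M-V/def2-TZVP//B3LYP-D3(BJ)/def2-SVP in the gas phase, came out 12.4 kcal/mol too small. Stated directly, the barrier in electronic energy above the minimum at the reactant end of the path at ωB97M-V/def2-TZVP//B3LYP-D3(BJ)/def2-SVP in the gas phase of path 2 lies 30.4 kcal/mol above that of path 1. In the calculation, path 1 is favoured over path 2, of the paths computed.

B: Where do the products lie?

A: Both ends were located as minima, and the reaction energy in electronic energy between the minima at the two ends of the path at ωB97M-V/def2-TZVP//B3LYP-D3(BJ)/def2-SVP in the gas phase on path 1, 19.7 kcal/mol, is lower than that on path 2, 33.6 kcal/mol.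

B: Now the saddle points. How far have the bonds come?

A: A note on terms beforehand: the charges are IAO charges and the bond orders are of Wiberg's kind, in the IAO basis, at B3LYP-D3(BJ)/def2-SVP. Starting with the ring closure, C2-C3 stands at 82% of its change in bond order at the transition state of path 2, whereas C1-C4 stands at 35% of its change in bond order. For the bond to the departing cyano group, C2-C4 stands at 38% of its change in bond order.

B: And the ring bond against the two bonds of the cyano carbon?

A: The computed bond orders say that C2-C3 is further along than C1-C4 at the transition state of path 2, and at the transition state of path 2, C2-C3 is further along than C2-C4.

B: The migration to C3?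

A: There four of the labelled atoms form a ring at the saddle point. In it C2-C4 stands at 60% of its change in bond order at the transition state of path 1, and C3-C4 stands at 42% of its change in bond order. On the sequence, at the transition state of path 1, C2-C4 is further along than C3-C4.

B: Where along the paths do the saddle points sit?

A: By the calculation, the transition state is central in both paths.

B: Then the charges. What does the cyano carbon carry?

A: The migration saddle point has -0.10 e on C4 at the transition state of path 1, next to 0.34 e on C2. The ring-closing saddle point has 0.02 e on C4 at the transition state of path 2 and 0.29 e on C2.

B: C3 takes a new bond on both paths. How do its charges compare?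

A: Side by side, the charge on C3 at the transition state of path 2, 0.13 e, is more negative than that at the transition state of path 1, 0.24 e.

B: Does the charge on C3 go along with the barrier here?

A: In this pair the lower barrier in electronic energy above the minimum at the reactant end of the path at ωB97M-V/def2-TZVP//B3LYP-D3(BJ)/def2-SVP in the gas phase goes with the more positive charge on C3 at the transition state.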